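Question: for the step `c1coc([C:5]2=[CH:3][CH2:6][N:2]=[N:1][CH2:9]2)c1>>c1coc([C:5]([CH:3]=[CH2:6])=[CH2:9])c1.[N:1]#[N:2]`, which bonds change, and how high is the barrier?

The furan ring hangs on C5 through its carbon next to the oxygen, and C5 is one end of the carbon-carbon double bond C5-C3. C3 bears one hydrogen and no other group. Two methylene carbons flank this double bond: C9 stands next to C5, and C6 stands next to C3. Each of them is bonded to one nitrogen, C9 to N1 and C6 to N2, and a double bond joins N1 to N2. The reactant `[CH:3]1=[C:5](c2ccco2)[CH2:9][N:1]=[N:2][CH2:6]1` is thus a six-membered ring of four carbons and two nitrogens, read around as C5, C3, C6, N2, N1, C9 and back to C5.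

On the other side of the arrow stand the diene `[CH2:6]=[CH:3][C:5](=[CH2:9])c1ccco1` and dinitrogen `[N:1]#[N:2]`. Two bonds break to get there, C9-N1 and C6-N2, so the ring opens and both nitrogens leave the carbon chain as one molecule. N2-N1 rises to a triple bond. The four carbons stay bonded in one chain, and the orders of its three bonds change: C9-C5 rises to a double bond, C3-C6 rises to a double bond, and C5-C3 drops to a single bond. C9 and C6 end up as the methylene ends of the diene, and the furan ring stays on C5. None of the bonds of the furan ring stands among those that change.

How high is the barrier to this change?

Energies are electronic, at B3LYP-D3(BJ)/def2-SVP; the barrier is counted from the minimum at the reactant end of the path; each number in a solvent rests on single points at the gas-phase geometries and is set against the gas phase; 0.5 kcal/mol or less counts as about the same. The calculation finds a barrier of 10.5 kcal/mol in the gas phase. The conductor-like model raises the barrier by 2.0 kcal/mol in acetonitrile and raises it by 1.1 kcal/mol in toluene. SMD raises the barrier by 2.8 kcal/mol in acetonitrile and raises it by 1.7 kcal/mol in toluene. The two continuum models part most for acetonitrile: SMD gives a barrier 0.8 kcal/mol higher than the conductor-like model. Charges are IAO charges. The labelled atoms are the six ring atoms of the reactant as drawn, C5, C3, C6, N2, N1 and C9, and at them C9-N1 and C6-N2 break, C9-C5 and C3-C6 rise to double bonds, N2-N1 rises to a triple bond and C5-C3 drops to a single bond. Signs aside, the labelled atoms bear about as much charge at the transition state as at the reactant end of the path. In every 100 steps computed alike whose labelled atoms bear about as much charge, signs aside, at the transition state, acetonitrile in the conductor-like model lowers the barrier in 51, raises it in 16 and leaves it about the same in 33: this step belongs to the 16 with the higher barrier; in SMD acetonitrile raises this step's barrier.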